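`COc1cccc([C:5](=[CH2:7])[N-:8][N+:9]#[C:6]C)c1`

A phenyl ring with a methoxy group meta to its point of attachment sits on C5, and a methyl group sits on C6, in the step drawn as `COc1cccc([C:5](=[CH2:7])[N-:8][N+:9]#[C:6]C)c1>>COc1cccc([C:5]2=[N:8][N:9]=[C:6](C)[CH2:7]2)c1`. As drawn, from left to right, this step is a 1,5-electrocyclisation of an N-vinyl nitrile imine. The reactant `[CH2:7]=[C:5]([N-:8][N+:9]#[C:6]C)c1cccc(OC)c1` is an open-chain molecule whose backbone of five atoms runs C7, C5, N8, N9, C6. N8 carries a formal negative charge and N9 a formal positive charge. One end of this backbone is C7, a methylene end, and the other is C6, the carbon of the triple bond to N9. The product `COc1cccc([C:5]2=[N:8][N:9]=[C:6](C)[CH2:7]2)c1` is an uncharged five-membered ring with two adjacent nitrogen atoms. Of the drawn bonds, exactly one is new: C6-C7, which joins the two ends of the backbone and closes the ring. No bond is gone as drawn, and each pair of atoms bonded in the reactant is still bonded in the product. C5-C7 drops to a single bond. N8-C5 rises to a double bond. C6-N9 goes from a triple to a double bond. The formal charges on N8 and N9 are absent from the product. C6 has two non-hydrogen neighbours in the reactant and three in the product, and C7 has one in the reactant and two in the product. Throughout this class one molecule becomes another; for both reaction energies the reactant side's energy is taken off the product side's: a difference between the reactant and the product, each at its lowest located minimum; everything here is at B3LYP-D3(BJ)/def2-SVP in the gas phase, the geometries and harmonic frequencies too. The correction of this step is +1.6 kcal/mol: its reaction energy is -42.4 kcal/mol in electronic energy and -40.8 kcal/mol with zero-point energy. Every vibration keeps some energy even at absolute zero, its zero-point energy; no molecule is gained or lost here, so the correction reflects stiffer or softer vibrations, not more or fewer of them. Over 14,077 computed steps of every class in which one molecule becomes another (up to 26 non-hydrogen atoms), the corrections centre on a median of 0.0 kcal/mol, with four in five between -0.9 kcal/mol and +1.8 kcal/mol; without a class to go by, the estimate is the electronic reaction energy itself, give or take 1.8 kcal/mol. For the 133 steps counted in this class alone the correction has a median of +1.5 kcal/mol and spans +1.2 kcal/mol to +1.7 kcal/mol in four cases of five; this step's own correction lies inside that range. For a further step of the class: add 1.5 kcal/mol to its electronic reaction energy to obtain the one with zero-point energy; margin 0.3 kcal/mol, as far as that range reaches from the median; both margins are on the correction between the two kinds of energy, neither on the level's own error. This step by the coarser rule: -42.4 kcal/mol unchanged, against -40.8 kcal/mol from the calculation, a gap of 1.6 kcal/mol, inside that rule's margin of 1.8 kcal/mol. By the class's rule the estimate is -42.4 kcal/mol plus 1.5 kcal/mol, or -40.9 kcal/mol: a gap of 0.1 kcal/mol to the computed -40.8 kcal/mol, inside that rule's margin of 0.3 kcal/mol; the nearer estimate is the class's. This step's electronic reaction energy is better taken from ωB97M-V/def2-TZVP, which on the same geometries gives -52.9 kcal/mol.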